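Here is today's step, exactly as drawn: `C=C[N:8]=[N+:9]=[N-:6].C[C:7](C1CCCC1)=[CH2:4]>>C=C[N:8]1[N:9]=[N:6][CH2:4][C@:7]1(C)C1CCCC1`. You have only these structures in front of you, and so had the forecaster. The forecaster mistook the terminal nitrogen N6 for the most nucleophilic end, which in an azide is the substituted nitrogen, and reasoned that the methylene carbon C4 would be the most electrophilic carbon of the alkene.

The step drawn here, read from left to right, is a 1,3-dipolar cycloaddition of an azide to an alkene. Partner A is `C=C[N:8]=[N+:9]=[N-:6]`, which bears N6, N8 and N9, and partner B is `[CH2:4]=[C:7](C)C1CCCC1`, which bears C4 and C7. Read the labels with me before going on. N8 carries the vinyl group, N9 stands in the middle of the azide and N6 is its free end. C4 is the methylene end of the alkene, and C7 carries the methyl group and the cyclopentyl ring. Two bonds form, N8-C7 and N6-C4, and a five-membered ring closes. C7-C4 drops to a single bond, and so does N8-N9.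

What did the forecaster make of the two new bonds? The forecaster expected N6-C4 to lead at the transition state, because it joins the two ends just named. It reasoned that N8-C7 would lag because it connects two substituted centres. The forecaster judged that N8-C7 should be long and that N6-C4 should be the shorter of the pair.

How high should the climb be, then? The forecaster reasoned that the methyl and cyclopentyl groups on C7 would press against the vinyl group on N8 and would raise the barrier somewhat. It also thought that the alkene would be only modestly activated. And what should the transition state look like? It concluded that the transition state would be central, since both forming bonds should still be stretched relative to the product and the reaction should be moderately exergonic.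

Turn now to the calculation, and take the bond from N6 to C4 at the methylene end. The optimised structure has N6-C4 at 2.12 Å at the transition state. The forecast of 2.05 Å for N6-C4 was 0.07 Å too short, which counts as a hit. Then comes the bond from N8 to C7. In the computed geometry you read N8-C7 at 2.24 Å. The forecast of 2.40 Å for N8-C7 was 0.16 Å too long. Where do these two bonds arrive? The ring closes with N8-C7 at 1.48 Å at the product end of the path and N6-C4 at 1.48 Å.

Before we count electrons, one convention: the bond orders are of Wiberg's kind, in the IAO basis and the charges are IAO charges, at B3LYP-D3(BJ)/def2-SVP. Read that way, how far have the bonds come? The two forming bonds stand at an N8-C7 bond order of 0.26 at the transition state and an N6-C4 bond order of 0.38. The bonds already drawn in the partners show a C7-C4 bond order of 1.52, an N8-N9 bond order of 1.38 and an N9-N6 bond order of 2.09. N8-C7 has made 28% of its change in bond order, and N6-C4 has made 38% of its change in bond order. The two forming bonds have made 33% of their change in bond order on average. The blind forecast that the transition state would be central does not hold: this is an early transition state.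

What has moved between the partners by this point? Partner A has taken up 0.12 e of charge at the transition state, and partner B has given up 0.12 e of charge at the transition state. For N8 the path shows -0.26 e on N8 at the reactant end of the path and then -0.20 e on N8 at the transition state. For C7 you find 0.04 e on C7 at the reactant end of the path and then 0.09 e on C7 at the transition state. Look at the orbitals of the partners too. Partner B brings the HOMO of partner B at -6.6 eV at B3LYP-D3(BJ)/def2-SVP, and partner A brings the LUMO of partner A at -1.1 eV at B3LYP-D3(BJ)/def2-SVP. The gap from the HOMO of partner B to the LUMO of partner A at B3LYP-D3(BJ)/def2-SVP, 5.5 eV, is smaller than the gap from the HOMO of partner A to the LUMO of partner B at B3LYP-D3(BJ)/def2-SVP, 7.2 eV.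

Now the energy. Energies are given in free energy (low modes after Grimme, 1 atm) at ωB97M-V/def2-TZVP//B3LYP-D3(BJ)/def2-SVP in the gas phase and a barrier is counted from the complex of the two partners, unless something else is named. The path has a single stage. It carries a reaction energy of -23.2 kcal/mol at ωB97M-V/def2-TZVP//B3LYP-D3(BJ)/def2-SVP in the gas phase, in free energy (low modes after Grimme, 1 atm), between the minima at the two ends of the path. What does the climb cost the two partners, and what do they get back? The 21.6 kcal/mol of electronic energy to distort partner A, the 8.2 kcal/mol of electronic energy to distort partner B and the electronic interaction energy of -17.7 kcal/mol between them add up to the barrier of 12.1 kcal/mol in electronic energy above the separated molecules at B3LYP-D3(BJ)/def2-SVP in the gas phase. And the barrier from the complex of the two partners? The calculation arrives at a 24.3 kcal/mol barrier at ωB97M-V/def2-TZVP//B3LYP-D3(BJ)/def2-SVP in the gas phase, in free energy (low modes after Grimme, 1 atm), above the complex of the two partners. The blind forecast of 26.0 kcal/mol for the barrier in free energy (low modes after Grimme, 1 atm) above the complex of the two partners at ωB97M-V/def2-TZVP//B3LYP-D3(BJ)/def2-SVP in the gas phase was 1.7 kcal/mol too high, which counts as a hit.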